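What sits on and next to the reacting atoms in `CS[c:4]1[cH:1]cc[c:11]([O:9][CH2:6][CH:2]=[CH2:7])[cH:8]1>>CS[C:4]1=[CH:1]C=C[C:11](=[O:9])[C@H:8]1[CH2:7][CH:2]=[CH2:6]`? C11 is the ring carbon that carries the ether oxygen O9. C8 is the neighbouring ring carbon, which bears one hydrogen, and C4, the next along the ring, carries the methylthio group. C8 therefore lies between the two substituted carbons C11 and C4. C1 stands on the far side of C4 and bears one hydrogen. O9 carries the allyl chain: the methylene carbon C6, then C2, then the methylene end C7, with the double bond drawn between C2 and C7.

Which bonds form and break? In the product, `[CH2:6]=[CH:2][CH2:7][C@@H:8]1[C:11](=[O:9])C=C[CH:1]=[C:4]1SC`, the allyl chain has left O9 and stands on C8, joined through C7. C8-C7 forms and O9-C6 breaks. The chain has thus changed the end by which it is attached, and C6 is now its free methylene end.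

What becomes of the other bonds? Along the chain, C6-C2 rises to a double bond and C2-C7 drops to a single bond. In the ring, C11-O9 rises to a double bond, which makes C11 a ketone carbon. C8-C11 and C4-C8 each drop to a single bond, and C1-C4 rises to a double bond. C8 keeps its hydrogen and now has four single bonds, and the benzene ring of the ether has become a cyclohexadienone.

What shape do the reacting atoms take on the way? In the calculation, six of the eight labelled atoms, O9, C6, C2, C7, C8 and C11, form a chair-shaped ring at the saddle point, and C1-C4 lies outside it.

How high is the barrier to this step?

No structure was relaxed in a solvent: each number there rests on single points at the gas-phase geometries and is set against the gas phase; energies are electronic, at B3LYP-D3(BJ)/def2-SVP, the barrier counted from the minimum at the reactant end of the path; 0.5 kcal/mol or less counts as about the same. For this step the calculation gives a barrier of 31.1 kcal/mol in the gas phase.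

For acetonitrile, the conductor-like model lowers the barrier by 1.2 kcal/mol; SMD lowers it by 0.7 kcal/mol. For toluene, the conductor-like model lowers the barrier by 0.6 kcal/mol; SMD lowers it by 0.3 kcal/mol: the second counts as about the same as in the gas phase. Acetonitrile leaves the barrier 0.6 kcal/mol below where toluene leaves it, both in the conductor-like model.

The charges are IAO charges. The labelled atoms are the ring carbons C1, C4, C8 and C11, the ether oxygen O9 and the allyl carbons C6, C2 and C7; at them C8-C7 forms, O9-C6 breaks, and C11-O9, C6-C2, C8-C11, C2-C7, C4-C8 and C1-C4 change order. The labelled atoms bear 0.20 e more charge, whatever its sign, at the transition state than at the reactant end of the path. Of every 100 steps computed alike whose labelled atoms bear over 0.10 e more charge, signs aside, at the transition state, acetonitrile in the conductor-like model lowers the barrier in 64, leaves it about the same in 21 and raises it in 15: this step is one of the 64 with the lower barrier; in SMD acetonitrile lowers this step's barrier.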